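What sits on the reacting atoms as drawn? One molecule is `[CH:4]#[N+:3][NH-:5]`, a chain of three heavy atoms: C4, N3 and N5. C4 is the carbon end; it carries one hydrogen and is joined to N3 by a triple bond. N3 stands in the middle, with the formal positive charge and no hydrogen. N5 is the nitrogen end; it carries one hydrogen and the formal negative charge. Neither end of the chain bears any group other than hydrogen.

The other molecule is `c1cc([C:1]#[CH:6])ccn1`. Its triple bond joins C1 and C6. C1 is the substituted carbon and carries a pyridine ring, bound at the ring position opposite the ring nitrogen. C6 carries a hydrogen.

Which bonds can form between the two? Both ways use the same atoms: C4 and N5 of the chain, C1 and C6 of the triple bond. What differs is the pairing. One way is drawn as `[CH:4]#[N+:3][NH-:5].c1cc([C:1]#[CH:6])ccn1>>c1cc(-[c:1]2[nH:5][n:3][cH:4][cH:6]2)ccn1`: C4-C6 forms and N5-C1 forms. This is the path with the substituted carbon at nitrogen, and in its product `c1cc(-[c:1]2[cH:6][cH:4][n:3][nH:5]2)ccn1` the carbon with the pyridine ring is bonded to N5. The other way is drawn as `[CH:4]#[N+:3][NH-:5].c1cc([C:1]#[CH:6])ccn1>>c1cc(-[c:1]2[cH:4][n:3][nH:5][cH:6]2)ccn1`: C4-C1 forms and N5-C6 forms. This is the path with the substituted carbon at carbon, and in its product `c1cc(-[c:1]2[cH:4][n:3][nH:5][cH:6]2)ccn1` C1 is bonded to C4 and C6 and to neither nitrogen. Each way closes a five-membered ring, and every hydrogen stays on the atom that carries it as drawn.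

Which pairing would one expect from the structures alone? The forecaster reasoned that N5 would be the nucleophilic, electron-rich end of the dipole and that C4 would be the electrophilic end. It reasoned that the pyridine ring would lower the alkyne orbitals and that the dipole would act mainly as the electron donor. The forecaster expected that the dominant interaction would run from N5 into the alkyne. It thought that the stronger, earlier-forming bond would join N5 to C1, and that the ring would stabilize the partly formed terminus. The forecaster expected that the substituted carbon at nitrogen path would have the lower barrier.

Read every energy as electronic energy at ωB97M-V/def2-TZVP on geometries from B3LYP-D3(BJ)/def2-SVP in the gas phase unless the sentence names something else, and every barrier as measured from the separated molecules. The blind forecast that the substituted carbon at nitrogen path would have the lower barrier does not hold: the barrier in electronic energy above the separated molecules at ωB97M-V/def2-TZVP//B3LYP-D3(BJ)/def2-SVP in the gas phase on the substituted carbon at carbon path, 8.7 kcal/mol, and that on the substituted carbon at nitrogen path, 7.9 kcal/mol, are about the same.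

What do the two saddle points look like? At each one the reacting atoms form a ring of five atoms. The charges are IAO charges and the bond orders are of Wiberg's kind, in the IAO basis, at B3LYP-D3(BJ)/def2-SVP. One optimised structure shows C4-C6 at 2.29 Å and N5-C1 at 2.51 Å at the transition state of the substituted carbon at nitrogen path. This structure does not bear out the forecaster's guess that N5-C1 would be the stronger, earlier-forming bond. Its rival has C4-C1 at 2.37 Å and N5-C6 at 2.32 Å at the transition state of the substituted carbon at carbon path. At the transition state of the substituted carbon at carbon path, N5-C6 and C4-C1 are about equally far along. Read along the paths, the transition state is early in both paths.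

How far apart do the two saddle points lie in energy? The barrier in electronic energy above the separated molecules at ωB97M-V/def2-TZVP//B3LYP-D3(BJ)/def2-SVP in the gas phase of the substituted carbon at nitrogen path and that of the substituted carbon at carbon path lie 0.8 kcal/mol apart, which counts as about the same. For the pair, the substituted carbon at nitrogen path and the substituted carbon at carbon path lie too close to name a winner.

Where does the charge lie at the saddle points? The two alkyne carbons are the atoms to compare. One structure carries -0.22 e on C6 at the transition state of the substituted carbon at nitrogen path and -0.03 e on C1. The rival structure carries -0.19 e on C6 at the transition state of the substituted carbon at carbon path and -0.06 e on C1. At the ends of the chain, the two paths are about the same in the charge on C4 and the charge on N5, all at the transition state.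

How do the two ring products compare with the starting molecules? The reaction energy in electronic energy between the separate, relaxed molecules of the two sides at ωB97M-V/def2-TZVP//B3LYP-D3(BJ)/def2-SVP in the gas phase on the substituted carbon at carbon path, -111.6 kcal/mol, and that on the substituted carbon at nitrogen path, -111.8 kcal/mol, are about the same.

A further pair of barriers remains, from the method that supplied the geometries. The barrier in electronic energy above the separated molecules at B3LYP-D3(BJ)/def2-SVP in the gas phase on the substituted carbon at nitrogen path, 4.6 kcal/mol, is lower than that on the substituted carbon at carbon path, 6.2 kcal/mol.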